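The forecaster could see the structures and the bonds that change, and it could see no number of the calculation. The reaction as drawn is `N1(CCCC1)[CH2:9][C@@H:7]([O:6][C:1](C)=[O:8])COCc1c(F)cccc1>>[OH:8][C:1](C)=[O:6].c1c(COC/[CH:7]=[CH:9]/N2CCCC2)c(F)ccc1`.

In kind, the step is a loss of acetic acid from an acetate.

In the drawing, O8-H9 forms, while O6-C7 and C9-H9 break. C1-O8 becomes a single bond, C1-O6 rises to a double bond, and C7-C9 turns into a double bond. C7 carries the ether arm with the fluorinated benzyl group, and C9 carries the nitrogen of the pyrrolidine ring.

How high should the barrier be? The forecaster pictured positive charge on C7 and negative charge on the acetate unit at the saddle point. The forecaster thought that a secondary C7 would help. It judged that the ether-bearing methylene on C7 should destabilise the positive charge a little. The forecaster argued that the pyrrolidine nitrogen on C9 should matter more. Its lone pair should make H9 easier to remove and should help the electron-poor C7. The forming double bond would also be conjugated with nitrogen as an enamine. The forecaster concluded that these effects should put the barrier somewhat below that of a plain secondary acetate.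

Where should H9 stand at the transition state? The forecaster expected it near the middle between C9 and O8. It reasoned that nitrogen would loosen the C9-H9 bond and that the carboxylate oxygen would be a strong base once the carbon-oxygen bond had largely broken. The forecaster concluded that the transfer should be fairly advanced, and it guessed a length for each of the two bonds to H9.

Now the calculation. The source of energies and coordinates is the neural network potential OrbMol v2. The potential approximates ωB97M-V with def2-TZVPD. A small network taught on like steps at the potential's target DFT level adjusted the electronic energies and left the geometries unchanged. Counting starts at the starting minimum, with gas-phase electronic energy.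

How large is the barrier? The step carries a 51.6 kcal/mol barrier. The blind guess of 43.0 kcal/mol for the barrier ended up 8.6 kcal/mol too low. For the step as a whole, the calculation finds a reaction energy that comes to 2.9 kcal/mol from the first minimum to the last, where the products stay together as one complex. The path started from one initial conformer.

What of the bonds among the heavy atoms? Wiberg bond orders were computed with GFN2-xTB. The reactant has O6-C7 at 1.44 Å at the reactant end of the path. The saddle point shows O6-C7 measuring 2.03 Å at the saddle, with O6-C7 with a bond order of 0.29.

And the bonds around C1, and C7-C9? The saddle point has C1-O8 with a bond order of 1.41, C1-O6 with a bond order of 1.49 and C7-C9 with a bond order of 1.39.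

Now H9 and the bond it leaves. The reactant has C9-H9 measuring 1.09 Å at the start of the path. The computed saddle point shows a C9-H9 length of 1.31 Å. The forecast of 1.32 Å for C9-H9 proved 0.01 Å too long. The same structure shows C9-H9 with a bond order of 0.44.

That leaves the bond that forms. The product has O8-H9 at 0.98 Å at the product end. The saddle point has O8-H9 with a bond order of 0.35 at the transition state, and it places O8-H9 at 1.32 Å at the saddle. The forecast of 1.30 Å for O8-H9 came out 0.02 Å too short. The electronic energies contain no zero-point energy, while a hydrogen moves in this step.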